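`C[C-:4]=[N+:9]=[C:6](C)O.C[CH3:8]`

Reacting atoms as drawn: C4 carries one methyl group and no hydrogen, C6 carries a methyl group and a hydroxyl group, and N9 is bonded to both of them, with a double bond to each. The partner is plain ethane, with C8 as one of its two carbons and H8 as one of the hydrogens on C8. The step as drawn: `C[C-:4]=[N+:9]=[C:6](C)O.C[CH3:8]>>C/[CH:4]=[N:9]/[C:6](C)(O)[CH2:8]C`. The steps of one class all share one pattern of changing bonds between the same elements; in this step a carbon-carbon bond forms, a carbon-hydrogen bond forms, a carbon-hydrogen bond breaks and a carbon-nitrogen double bond becomes a single bond; the members are steps that start from two molecules, taken from a public data set and computed anew. The class takes in which changing bonds share an atom and leaves out all else in a structure; in size the members go up to 9 non-hydrogen atoms.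

Note the formal charges on the left: minus on C4, plus on N9, which leaves that molecule neutral overall. Ethane carries no charge and has no group on C8 beyond its methyl group and hydrogens. Both end carbons of the chain react: C4 takes the hydrogen, C6 takes the carbon. H8 passes from C8 to C4, so C8-H8 breaks and C4-H8 forms. C8 bonds to C6 in the new C6-C8 bond, and C6-N9 drops to a single bond. In the product, C4 bears the former H8 beside its methyl group, C6 bears an ethyl group through C8 beside its methyl and hydroxyl groups, and neither formal charge is left.

Geometries from B3LYP-D3(BJ)/def2-SVP; on them electronic energies in the gas phase, barriers from the separated molecules. -6.1 kcal/mol: by so much this step's barrier moves from B3LYP/def2-SVP, 33.4 kcal/mol, to B3LYP-D3(BJ)/def2-SVP, 27.3 kcal/mol. The 54 steps of its class computed alike show -5.5 kcal/mol in the median for that change, eight of ten between -7.0 kcal/mol and -4.3 kcal/mol: this step lies inside that span. For a next step computed alike expect the barrier at B3LYP-D3(BJ)/def2-SVP within 1.5 kcal/mol of its barrier at B3LYP/def2-SVP plus the class's median: in the class itself that held for eight of ten or more of the steps. Left as it stands, this step's 33.4 kcal/mol at B3LYP/def2-SVP lies 6.1 kcal/mol from its barrier at B3LYP-D3(BJ)/def2-SVP; the class's median added gives a sum of 27.9 kcal/mol, 0.6 kcal/mol away: within the allowance. This step is itself among the 54 steps counted.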